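What does the step `CC[C@:5]1(c2cccc(Cl)c2)[CH2:8][C:3](=O)[O:4]1>>CC[C:5](c1cccc(Cl)c1)=[O:4].O=[C:3]=[CH2:8]` do to its bonds, where does it stand in its class, and what margin belongs on a further step of that class?

Two bonds have to break, C8-C5 and O4-C3, and the drawing joins no pair of atoms that were apart. The step drawn here, read from left to right, is a [2+2] cycloreversion of a beta-lactone to a ketene and a carbonyl compound.

The reactant is a beta-lactone, a four-membered ring with one oxygen in it. There O4 links C5 to the acyl carbon C3, which also carries the exocyclic carbonyl oxygen, and the methylene carbon C8 links C3 to C5. C5 is a stereocentre, bearing an ethyl group and a meta-chlorophenyl group besides O4 and C8. The product side holds two separate molecules. One is an aryl ethyl ketone with C5 as its carbonyl carbon and O4 as its carbonyl oxygen: C5-O4 rises to a double bond, and C5 is no longer a stereocentre. The other is the parent ketene, with C8 as its methylene end and C3 as its central carbon, bearing the former lactone carbonyl oxygen: C8-C3 rises to a double bond.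

The two levels differ in how the energy is computed, not in the structures: the geometries are those of B3LYP-D3(BJ)/def2-SVP; electronic energies in the gas phase are used throughout; by reaction energy is meant the difference between the separate, relaxed molecules of the two sides. For this step the calculation gives a reaction energy of 25.6 kcal/mol at M06-2X/def2-TZVP and of 27.6 kcal/mol at ωB97M-V/def2-TZVP; the shift is +2.0 kcal/mol. For this class (167 counted steps), the same change of level shifts the reaction energy by +1.6 kcal/mol in the median, by +1.0 kcal/mol to +2.1 kcal/mol in eight of ten; this step is among those counted and lies inside that span. Given a further step of the class, add 1.6 kcal/mol to its reaction energy at M06-2X/def2-TZVP to estimate the one at ωB97M-V/def2-TZVP, with a margin of 0.6 kcal/mol (how far that span reaches from its median); it is the shift's spread that the margin measures: how near either level comes to the true value is another matter. Worked on this step, 25.6 kcal/mol plus 1.6 kcal/mol makes 27.2 kcal/mol, against 27.6 kcal/mol at ωB97M-V/def2-TZVP, a gap of 0.4 kcal/mol, inside the margin.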